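Student: I see several numbers quoted for one saddle point, so which of them is "the barrier" of this step?

Tutor: Begin with the bonds that have to be made and changed in `C[N+:6](=[CH2:9])[CH2-:2].CCO[CH:1]=[C:5](C)C>>CCO[C@H:1]1[CH2:9][N:6](C)[CH2:2][C:5]1(C)C`. C9-C1 forms, and C2-C5 forms in the same step. C1-C5 drops to a single bond, and C9-N6 drops to a single bond. The atoms C1, C9, N6, C2 and C5 then make up the ring of five atoms in the product, with the ethoxy group on C1, two methyl groups on C5 and a methyl group on N6. As drawn, from left to right, this step is a 1,3-dipolar cycloaddition of an azomethine ylide to an alkene. The transition state in question is exo, with ethoxy as the reference group.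

That leaves two things open. How high does this saddle point stand over the two separated molecules? And what becomes of that height when we change the kind of energy in which we count it?

Take one convention to begin with: unless something else is named, an energy here is an electronic energy at ωB97M-V/def2-TZVP on geometries from B3LYP-D3(BJ)/def2-SVP in the gas phase and a barrier is counted from the separated molecules. On that footing the step has a barrier of 4.0 kcal/mol above the separated molecules, in electronic energy at ωB97M-V/def2-TZVP//B3LYP-D3(BJ)/def2-SVP in the gas phase.

That number knows nothing yet of vibrations. So let the vibrational ground state in at both ends of the climb. The step then shows a barrier of 5.9 kcal/mol above the separated molecules, in electronic energy with zero-point energy at ωB97M-V/def2-TZVP//B3LYP-D3(BJ)/def2-SVP in the gas phase.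

Enthalpy is the next kind to try. The same saddle point carries a barrier of 5.1 kcal/mol above the separated molecules, in enthalpy at ωB97M-V/def2-TZVP//B3LYP-D3(BJ)/def2-SVP in the gas phase.

Now comes the measure that students quote most often, and your question bites hardest here. How far does the number move once free energy is the currency? The step has a barrier of 19.2 kcal/mol above the separated molecules, in free energy (harmonic, 1 atm) at ωB97M-V/def2-TZVP//B3LYP-D3(BJ)/def2-SVP in the gas phase. The barrier, counted from the separated molecules, rises by 15.2 kcal/mol when free energy (harmonic, 1 atm) takes the place of electronic energy at B3LYP-D3(BJ)/def2-SVP in the gas phase.

The softest vibrations can be handled in another way, and that choice belongs to the number as well. With that handling the step has a barrier of 19.4 kcal/mol above the separated molecules, in free energy (low modes after Grimme, 1 atm) at ωB97M-V/def2-TZVP//B3LYP-D3(BJ)/def2-SVP in the gas phase.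

One choice remains, the reference condition. The standard state of a free energy for dissolved species is the fixed reference concentration at which every species is counted. Switch to it under both treatments of the vibrations. The harmonic treatment ends at a barrier of 17.3 kcal/mol above the separated molecules, in free energy (harmonic, 1 M) at ωB97M-V/def2-TZVP//B3LYP-D3(BJ)/def2-SVP in the gas phase. The treatment of low modes ends at a barrier of 17.5 kcal/mol above the separated molecules, in free energy (low modes after Grimme, 1 M) at ωB97M-V/def2-TZVP//B3LYP-D3(BJ)/def2-SVP in the gas phase.

Each of these belongs to one saddle point, so each needs its own description whenever you quote it.

And where does the step lead? The step has a reaction energy of -61.0 kcal/mol between the minima at the two ends of the path, in electronic energy at ωB97M-V/def2-TZVP//B3LYP-D3(BJ)/def2-SVP in the gas phase. The path shows a reaction energy of -53.7 kcal/mol between the minima at the two ends of the path, in electronic energy at B3LYP-D3(BJ)/def2-SVP in the gas phase.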